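One hydrogen on the move along a conjugated chain: that is what strikes the eye at once in `C/[N:4]=[C:2](C)/[CH:8]=[C:6](/c1ccccn1)[CH3:5]>>C[NH:4]/[C:2](C)=[CH:8]\[C:6](c1ccccn1)=[CH2:5]`. The pyridyl group is a ring of six atoms, one of them nitrogen. On the left, C6 carries that group and the methyl carbon C5. C6 is double-bonded to C8, C8 is joined to C2, and C2 bears a methyl group and is double-bonded to N4. N4 carries a methyl group of its own. On the right, the former H5 sits on N4 beside that methyl group, and C5 has become a methylene end on C6. Reading the two drawings bond by bond, H5-C5 breaks and H5-N4 forms. C5-C6 rises to a double bond and C6-C8 drops to a single bond. C8-C2 rises to a double bond and C2-N4 drops to a single bond.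

As drawn, from left to right, this step is a [1,5] sigmatropic shift of hydrogen from a methyl group, cis to the imine carbon and facing the lone pair of nitrogen, to the nitrogen of a 1-azadiene, giving a dienamine.

The forecaster pictured the hydrogen crossing from carbon to nitrogen as the double bonds of the chain shift along in concert. The forecaster reasoned that the hydrogen must pass through a bridging geometry while the chain reorganizes, and that this should cost energy. Nitrogen as the receiving end was expected to help. Its lone pair should take up a hydrogen better than a carbon end would, and the new H5-N4 bond should be strong. That should place the barrier somewhat below that of a shift between two carbon ends. The pyridyl group on C6 was expected to ease any charge developing on the chain. It should also conjugate with the new methylene end in the product. The forecaster concluded that the step should lie close to thermoneutral. The forecaster judged that a step so balanced should have a central transition state. For the geometry, the hydrogen was expected to stand roughly midway between C5 and N4. Both bonds to it should be stretched well past their normal lengths, and the heavy atoms should move only a little. H5-C5 was expected to be somewhat the longer of the two. The forecaster judged that all of this was enough to name a barrier and two lengths.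

Now to the calculation. Unless something else is named, barriers are counted from the reactant at its lowest located minimum and given in electronic energy, in the gas phase, at ωB97M-V/def2-TZVP//B3LYP-D3(BJ)/def2-SVP. The step has a reaction energy that comes to 2.7 kcal/mol between the reactant and the product, each at its lowest located minimum, in electronic energy at ωB97M-V/def2-TZVP//B3LYP-D3(BJ)/def2-SVP in the gas phase. How high is the climb? For the climb itself the calculation gives a barrier of 26.7 kcal/mol above the reactant at its lowest located minimum, in electronic energy at ωB97M-V/def2-TZVP//B3LYP-D3(BJ)/def2-SVP in the gas phase. The blind forecast of 32.0 kcal/mol for the barrier in electronic energy above the reactant at its lowest located minimum at ωB97M-V/def2-TZVP//B3LYP-D3(BJ)/def2-SVP in the gas phase proved 5.3 kcal/mol too high.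

Where does the hydrogen stand at the top? Take the carbon side to begin with. The path starts with H5-C5 at 1.09 Å at the reactant end of the path and comes to H5-C5 at 1.39 Å at the transition state. The forecast of 1.38 Å for H5-C5 proved 0.01 Å too short, which counts as a hit. On the nitrogen side the calculation has H5-N4 at 1.02 Å at the product end of the path and H5-N4 at 1.31 Å at the transition state. The forecast of 1.30 Å for H5-N4 proved 0.01 Å too short, which counts as a hit.

A chemist reading this next wants the electrons. Charges are IAO charges and bond orders are Wiberg bond orders in the IAO basis, at B3LYP-D3(BJ)/def2-SVP. The methylene end of the shift pairs -0.41 e on C5 at the reactant end of the path with -0.47 e on C5 at the transition state. The travelling atom pairs 0.17 e on H5 at the reactant end of the path with 0.21 e on H5 at the transition state. The receiving atom pairs -0.29 e on N4 at the reactant end of the path with -0.27 e on N4 at the transition state.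

How far have the bonds come? The two bonds to the travelling atom show an H5-N4 bond order of 0.45 and an H5-C5 bond order of 0.45. One pair of links in the chain shows a C5-C6 bond order of 1.29 and a C8-C2 bond order of 1.30. The other pair shows a C6-C8 bond order of 1.44 and a C2-N4 bond order of 1.50. H5-N4 has made 49% of its change in bond order, and H5-C5 has made 52% of its change in bond order. On average the two forming and breaking bonds stand at 51% of their change in bond order, with a synchronicity of 0.97 at the transition state. On the position of the saddle point along the path, the blind forecast that the transition state would be central holds: the saddle point is central.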